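The question: what does the step `N#C[C@H:9]1[C@H]2CC[N:6]21>>N#C[C-:9]1[C@H]2CC[NH+:6]21` do to its bonds, and how high is its barrier? A hydrogen-nitrogen bond forms and a carbon-hydrogen bond breaks: this step and the other members of its class, steps that start from one molecule, taken from two public data sets and computed anew, share this pattern of bonds. The class takes in which changing bonds share an atom and leaves out all else in a structure; in size the members go up to 9 non-hydrogen atoms.

The reactant `N#C[C@H:9]1[C@H]2CC[N:6]21` is one neutral molecule with seven non-hydrogen atoms, built as a bicycle of two rings that both contain nitrogen. On C9 sit a cyano group and the hydrogen H9; C9 is also bonded directly to N6 and to the ring-fusion carbon, which bears a hydrogen of its own. N6 carries three bonds, one to C9, one to the ring-fusion carbon and one to a methylene carbon, and it has no hydrogen. A three-membered ring holds C9, N6 and the ring-fusion carbon. A four-membered ring holds N6, the ring-fusion carbon and two methylene carbons, and the bond from N6 to the ring-fusion carbon belongs to both rings. In the step, the C9-H9 bond breaks and the N6-H9 bond forms. The product `N#C[C-:9]1[C@H]2CC[NH+:6]12` is new in the N6-H9 bond: N6 now bears the former H9 and a formal positive charge, and C9 now bears a formal negative charge beside its cyano group.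

In this class one molecule passes through the saddle point; level, geometries and harmonic frequencies: B3LYP-D3(BJ)/def2-SVP, gas phase; both barriers count from the minimum at the reactant end of the path. Zero-point energy is what a molecule's vibrations keep at absolute zero; a barrier takes in its change from starting point to saddle point. In electronic energy the barrier is 57.7 kcal/mol, with zero-point energy 54.2 kcal/mol: this step's correction comes to -3.5 kcal/mol. Over 197 counted steps of the class: a median correction of -3.7 kcal/mol, -4.3 kcal/mol to -3.2 kcal/mol for four in five; this step's correction lies inside that range. A margin of 0.6 kcal/mol around the electronic barrier less 3.7 kcal/mol took in at least four in five of these steps: keep it for a further step. 57.7 kcal/mol less 3.7 kcal/mol leaves 54.0 kcal/mol; computed: 54.2 kcal/mol; the gap, 0.2 kcal/mol, lies inside the margin.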